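Look at the groups on and next to the reacting atoms in `COC(OC)/[C:9](=[N:1]\C)[C:8](C)=[N+:4]=[N-:7]>>COC(OC)[c:9]1[n:1](C)[n:7][n:4][c:8]1C`. The step drawn here, read from left to right, is a ring closure of an alpha-diazoimine to a 1,2,3-triazole. What sits at the imine end of the reactant? N1 carries a methyl group, and C9, its partner in the carbon-nitrogen double bond, carries a dimethoxymethyl group. And at the diazo end? C8 carries a methyl group and the diazo group, N4 and N7, with a formal plus charge on N4 and a formal minus charge on N7. You are looking at one open-chain molecule, with C9 and C8 joined by a single bond. What stands on the other side? One molecule again, with the same atoms, and this one is a triazole. It holds a five-membered ring. Which bond is new on the product side? You find one: N1-N7 forms, joining the imine nitrogen to the terminal nitrogen of the diazo group, and this new bond closes the ring. Which bond is gone? None is drawn as broken. What happens to the bonds next to the new one? N1-C9 and C8-N4 drop to single bonds, and C9-C8 gains double-bond character. The formal charges on N4 and N7 are gone from the product as drawn.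

The level is B3LYP-D3(BJ)/def2-SVP in the gas phase, for geometries and harmonic frequencies too; the class is one in which one molecule becomes another; each reaction energy is the difference between the reactant and the product, each at its lowest located minimum: what the product side has, less what the reactant side has. This step's reaction energy is -28.9 kcal/mol in electronic energy and -26.5 kcal/mol with zero-point energy: a correction of +2.4 kcal/mol. Every vibration keeps some energy even at absolute zero, its zero-point energy; the number of molecules stays the same, so no free motion is traded for vibration: the correction comes from vibrations that have grown stiffer or softer. Whatever the class, over 14,077 computed steps in which one molecule becomes another, the largest with 26 non-hydrogen atoms, the correction has a median of 0.0 kcal/mol, and four in five lie between -0.9 kcal/mol and +1.8 kcal/mol; so a step of no known class is estimated by its electronic reaction energy unchanged, with 1.8 kcal/mol as the margin. In this one class 92 steps are counted: median correction +2.1 kcal/mol, four fifths of them between +1.8 kcal/mol and +2.5 kcal/mol; this step lies inside that range. The class's rule gives a further step's reaction energy with zero-point energy as its electronic reaction energy plus 2.1 kcal/mol, give or take 0.4 kcal/mol, as far as that range reaches from the median; neither margin says how accurate a reaction energy is at this level: each measures the spread of the correction. On this step the coarser rule adds nothing: -28.9 kcal/mol against -26.5 kcal/mol computed, 2.4 kcal/mol apart, outside the coarser rule's margin of 1.8 kcal/mol. The class's rule yields -28.9 kcal/mol plus 2.1 kcal/mol, that is -26.8 kcal/mol, and leaves 0.3 kcal/mol to the computed -26.5 kcal/mol: inside the class's margin of 0.4 kcal/mol; here the class's rule comes nearer.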